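Which bonds change when this diazo compound loses its nitrogen, and what can I carry over to a further step of the same kind?

The groups on the reacting atoms can be read straight off the drawing: `O=[C:4]([CH:9]=[N+:7]=[N-:6])[CH2:1]Cc1ccccc1Cl>>[N:6]#[N:7].O=[C:4]=[CH:9][CH2:1]Cc1ccccc1Cl`. As drawn, from left to right, this step is a Wolff rearrangement.

On the left stands one molecule. Its carbonyl carbon C4 bears the oxygen and has two carbon neighbours, C9 and C1. C9 carries one hydrogen and the diazo group, in which N7 has the formal positive charge and N6 the formal negative charge. C1 is a methylene carbon; a further methylene joins it to a benzene ring, and chlorine sits on the ring carbon next to that attachment.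

On the right stand two molecules. One is dinitrogen, made of N6 and N7. The other is a ketene, in which C4 has two neighbours, the oxygen and C9, and C9 bears C1 and one hydrogen.

Two bonds break and one forms. C9-N7 breaks. C1-C4 breaks, and C1-C9 forms as a new bond, with C1 passing from C4 to C9. C4-C9 rises to a double bond, and N7-N6 rises to a triple bond.

A reaction energy is the difference between the separate, relaxed molecules of the two sides; one set of geometries, optimised at B3LYP-D3(BJ)/def2-SVP, serves both levels; all energies are electronic energies in the gas phase. This step's reaction energy reads -20.6 kcal/mol at B3LYP-D3(BJ)/def2-SVP and -26.3 kcal/mol at B3LYP-D3(BJ)/def2-TZVP: a shift of -5.7 kcal/mol. In this class, with 110 steps counted, the same change of level shifts the reaction energy by -5.9 kcal/mol in the median, by -6.4 kcal/mol to -5.3 kcal/mol in eight of ten; this step is among those counted and lies inside that span. With a further step of this class in hand, take 5.9 kcal/mol off the value at B3LYP-D3(BJ)/def2-SVP, and the result estimates its reaction energy at B3LYP-D3(BJ)/def2-TZVP; the margin is 0.6 kcal/mol, that span's farthest reach from its median; such a margin covers the move from one level to the other and says nothing of the error left at the second. This step by the rule: -20.6 kcal/mol less 5.9 kcal/mol comes to -26.5 kcal/mol, against -26.3 kcal/mol at B3LYP-D3(BJ)/def2-TZVP, a gap of 0.2 kcal/mol, inside the margin.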